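In `CCO[C@@:2]1(C)[CH:7]=[CH:5][S:4]1>>CCO/[C:2](C)=[CH:7]/[CH:5]=[S:4]`, the four-membered ring holds S4, C2, C7 and C5. C2 carries an ethoxy group and a methyl group and is bonded to S4 and C7. C5 and C7 each carry one hydrogen and are joined by the ring double bond. S4 is bonded to C2 and C5 alone.

Which bonds change? S4-C2 breaks and the ring is lost. C7-C2 rises to a double bond, S4-C5 rises to a double bond, and C5-C7 drops to a single bond. The ethoxy and methyl groups stay on C2, now one end of an open chain. The step drawn here, read from left to right, is a four-electron ring opening of a 2H-thiete.

What should the groups on C2 do to the climb? The forecaster reasoned that the ethoxy oxygen would stabilise positive character developing at C2 as S4-C2 stretched. The forecaster thought that the methyl group would add a small stabilisation of the same kind. The forecaster assumed that the long, soft carbon-sulfur bond would stretch cheaply. A ring with sulfur should then open more easily than an all-carbon analogue.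

And the balance between the two ends? The open form should gain from the loss of the ring. It should gain as well from conjugation running from the oxygen lone pair through the new carbon-carbon double bond to the carbon-sulfur double bond. The forecaster judged that new carbon-sulfur double bond to be weak, and it concluded that the reaction would be moderately downhill.

How high is the saddle point? Unless something else is named, an energy here is an electronic energy at ωB97M-V/def2-TZVP on geometries from B3LYP-D3(BJ)/def2-SVP in the gas phase, and a barrier is counted from the reactant at its lowest located minimum. A saddle point connects the two ends, and the calculation finds for it a barrier of 14.3 kcal/mol in electronic energy above the reactant at its lowest located minimum at ωB97M-V/def2-TZVP//B3LYP-D3(BJ)/def2-SVP in the gas phase. The blind forecast of 24.0 kcal/mol for the barrier in electronic energy above the reactant at its lowest located minimum at ωB97M-V/def2-TZVP//B3LYP-D3(BJ)/def2-SVP in the gas phase came out 9.7 kcal/mol too high.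

Does the starting point matter? A second count comes to a barrier of 13.3 kcal/mol in electronic energy above the minimum at the reactant end of the path at ωB97M-V/def2-TZVP//B3LYP-D3(BJ)/def2-SVP in the gas phase.

What happens on the same geometries with other functionals and basis sets? With the saddle point and the minima on both sides kept as optimised at B3LYP-D3(BJ)/def2-SVP, the barrier in electronic energy above the reactant at its lowest located minimum in the gas phase comes to 8.3 kcal/mol at B3LYP-D3(BJ)/def2-SVP, 7.7 kcal/mol at B3LYP-D3(BJ)/6-31G(d), 11.7 kcal/mol at PBE0-D3(BJ)/def2-SVP, 12.5 kcal/mol at PBE0-D3(BJ)/def2-TZVP and 14.3 kcal/mol at ωB97M-V/def2-TZVP. Each of these can be set against the energy from the geometry's own method. Going from B3LYP-D3(BJ)/def2-SVP to B3LYP-D3(BJ)/6-31G(d)//B3LYP-D3(BJ)/def2-SVP, in electronic energy in the gas phase, moves the barrier, counted from the reactant at its lowest located minimum, by 0.7 kcal/mol, which counts as about the same. Going from B3LYP-D3(BJ)/def2-SVP to PBE0-D3(BJ)/def2-SVP//B3LYP-D3(BJ)/def2-SVP, in electronic energy in the gas phase, raises the barrier, counted from the reactant at its lowest located minimum, by 3.4 kcal/mol. Going from B3LYP-D3(BJ)/def2-SVP to PBE0-D3(BJ)/def2-TZVP//B3LYP-D3(BJ)/def2-SVP, in electronic energy in the gas phase, raises the barrier, counted from the reactant at its lowest located minimum, by 4.2 kcal/mol.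

What does a surrounding continuum do? Two solvents and two models come last. Going from the gas phase to a conductor-like polarizable continuum model of toluene at B3LYP-D3(BJ)/def2-SVP, in electronic energy, lowers the barrier, counted from the reactant at its lowest located minimum, by 1.4 kcal/mol, and going from the gas phase to the SMD (solvation model based on density) continuum model of toluene at B3LYP-D3(BJ)/def2-SVP, in electronic energy, lowers the barrier, counted from the reactant at its lowest located minimum, by 1.3 kcal/mol. Going from the gas phase to a conductor-like polarizable continuum model of acetonitrile at B3LYP-D3(BJ)/def2-SVP, in electronic energy, lowers the barrier, counted from the reactant at its lowest located minimum, by 3.0 kcal/mol, and going from the gas phase to the SMD (solvation model based on density) continuum model of acetonitrile at B3LYP-D3(BJ)/def2-SVP, in electronic energy, lowers the barrier, counted from the reactant at its lowest located minimum, by 2.9 kcal/mol.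

Where does the step lead? The path ends with a -8.5 kcal/mol reaction energy in electronic energy between the minima at the two ends of the path at ωB97M-V/def2-TZVP//B3LYP-D3(BJ)/def2-SVP in the gas phase. The same two ends also carry a -14.9 kcal/mol reaction energy in electronic energy between the minima at the two ends of the path at B3LYP-D3(BJ)/def2-SVP in the gas phase. A third figure is a -10.4 kcal/mol reaction energy in electronic energy between the separate, relaxed molecules of the two sides at ωB97M-V/def2-TZVP//B3LYP-D3(BJ)/def2-SVP in the gas phase. The blind forecast of -12.0 kcal/mol for the reaction energy in electronic energy between the separate, relaxed molecules of the two sides at ωB97M-V/def2-TZVP//B3LYP-D3(BJ)/def2-SVP in the gas phase came out 1.6 kcal/mol too low, which counts as a hit.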